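Let us start with the bonds, and you can follow them on the labelled reaction `C=[C:8]1O[NH:4][CH2:3][NH:6]1>>[NH:6]=[CH2:3].C=[C:8]1O[NH:4]1`. N6-C8 breaks and C3-N4 breaks, while N4-C8 forms. The drawn structures also show that C3-N6 rises to a double bond.

What does that do to the molecule? The reactant `C=[C:8]1[NH:6][CH2:3][NH:4]O1` is a five-membered ring that carries a methylene group on C8. In it N4 is bonded to C3 and to the ring oxygen, and N6 links C3 to C8. Once the two old bonds are gone, C3 and N6 leave as the imine `C=N`. N4 stays with the oxygen and takes hold of C8, so a three-membered ring closes, and you get `C=C1NO1`.

Which atoms take part at the saddle point? C3, N4, N6 and C8, and there the reacting atoms form a ring of four atoms.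

Now you need a convention before any energy is named: the level is B3LYP-D3(BJ)/def2-SVP in the gas phase and the energies are given in electronic energy, unless something else is named; a barrier is counted from the minimum at the reactant end of the path. The saddle point and the minima on both sides of it were optimised there, and every other level named below is a single point on those geometries.

Here are the questions to keep open. How high is the barrier at the level of the geometries? What do the other levels give for the very same step? And how far does each of them stand from the geometry's own level?

Take the barriers to begin with. As the calculation has it, on the geometries optimised at B3LYP-D3(BJ)/def2-SVP, the saddle point's and those of the minima on both sides, the barrier in electronic energy above the minimum at the reactant end of the path in the gas phase comes to 95.7 kcal/mol at B3LYP-D3(BJ)/def2-SVP, 95.9 kcal/mol at B3LYP/def2-SVP and 95.7 kcal/mol at M06-2X/def2-TZVP.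

Next come the reaction energies, in the same order of levels. The geometry's own level yields a reaction energy in electronic energy between the minima at the two ends of the path at B3LYP-D3(BJ)/def2-SVP in the gas phase that comes to 45.8 kcal/mol. Leaving out the correction term, you find a reaction energy in electronic energy between the minima at the two ends of the path at B3LYP/def2-SVP//B3LYP-D3(BJ)/def2-SVP in the gas phase that comes to 44.2 kcal/mol. The third level returns a reaction energy in electronic energy between the minima at the two ends of the path at M06-2X/def2-TZVP//B3LYP-D3(BJ)/def2-SVP in the gas phase that comes to 44.1 kcal/mol.

Only now the shifts of the barrier. For the one, going from B3LYP-D3(BJ)/def2-SVP to B3LYP/def2-SVP//B3LYP-D3(BJ)/def2-SVP, in electronic energy in the gas phase, moves the barrier, counted from the minimum at the reactant end of the path, by 0.2 kcal/mol, which counts as about the same. For the other, going from B3LYP-D3(BJ)/def2-SVP to M06-2X/def2-TZVP//B3LYP-D3(BJ)/def2-SVP, in electronic energy in the gas phase, moves the barrier, counted from the minimum at the reactant end of the path, by 0.0 kcal/mol, which counts as about the same.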